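Look at the atoms between which a bond forms: at the saddle point these reacting atoms, together with a methylene carbon whose own bonds do not change, close a ring of three atoms. Where does that ring come from? Read the reactant `C[C:2]1=[C:4](O)C[N:9]=[CH:6]1`. N9 is doubly bonded to C6, C6 is joined to C2, and C2 is doubly bonded to C4, the carbon that carries the hydroxyl group. A methylene group links C4 and N9, and with it the molecule as drawn is a ring of five atoms.

Now read the product `C[C:2]1=[CH:6][N:9]2C[C:4]21O`. What is new? C4-N9 forms, the only bond that is made in this step, and none breaks. Around it the double bonds shift. C4-C2 drops to a single bond. C2-C6 rises to a double bond. C6-N9 drops to a single bond. C4, N9 and the methylene carbon now share a small ring fused to a new ring made of C4, C2, C6 and N9.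

You have one set of structures here: the saddle point and the minima on both sides were optimised at B3LYP-D3(BJ)/def2-SVP, and every other level is a single point on those geometries. That leaves you with three questions. How high is the barrier at each level? How does the dispersion term move it? How does the change of level move it?

One convention before any energy: unless something else is named, an energy here is an electronic energy at B3LYP-D3(BJ)/def2-SVP in the gas phase, and a barrier is counted from the minimum at the reactant end of the path.

Take the levels in turn, and you find that the barrier in electronic energy above the minimum at the reactant end of the path in the gas phase, always with the saddle point and the minima on both sides as optimised at B3LYP-D3(BJ)/def2-SVP, comes to 71.4 kcal/mol at B3LYP-D3(BJ)/def2-SVP, 70.9 kcal/mol at B3LYP/def2-SVP and 70.5 kcal/mol at ωB97M-V/def2-TZVP.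

What does the step cost from end to end? At the geometry's own level the result is a reaction energy in electronic energy between the minima at the two ends of the path at B3LYP-D3(BJ)/def2-SVP in the gas phase that comes to 57.5 kcal/mol. Leave the dispersion term out and you get a reaction energy in electronic energy between the minima at the two ends of the path at B3LYP/def2-SVP//B3LYP-D3(BJ)/def2-SVP in the gas phase that comes to 56.7 kcal/mol. The third level yields a reaction energy in electronic energy between the minima at the two ends of the path at ωB97M-V/def2-TZVP//B3LYP-D3(BJ)/def2-SVP in the gas phase that comes to 53.0 kcal/mol.

Now the shifts of the barrier, in the same order. For the dispersion term, at B3LYP-D3(BJ)/def2-SVP, in electronic energy, the D3(BJ) dispersion term moves the barrier, counted from the minimum at the reactant end of the path, by 0.6 kcal/mol, which counts as about the same. For the change of level, going from B3LYP-D3(BJ)/def2-SVP to ωB97M-V/def2-TZVP//B3LYP-D3(BJ)/def2-SVP, in electronic energy in the gas phase, moves the barrier, counted from the minimum at the reactant end of the path, by 0.9 kcal/mol, which counts as about the same.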